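Which bonds change in `C[C:9]#[N+:8][N-:7]c1ccccc1.C[CH:1]=[CH2:3]>>C[C:9]1=[N:8][N:7](c2ccccc2)[C@H:1](C)[CH2:3]1`, and what does the calculation make of its barrier?

In `C[C:9]#[N+:8][N-:7]c1ccccc1`, C9 bears a methyl group and is triply bonded to N8; N8 carries a formal positive charge, and its neighbour N7 carries a formal negative charge and a phenyl group. In `[CH2:3]=[CH:1]C`, the double bond C3-C1 joins a methylene end, C3, to C1, which bears a methyl group and one hydrogen. As drawn, from left to right, this step is a 1,3-dipolar cycloaddition of a nitrile imine to an alkene.

Two bonds form: C9-C3 links the methylene end to the methyl-bearing carbon of the nitrile imine, and N7-C1 links the phenyl-bearing nitrogen to the alkene carbon with the methyl group. C9-N8 drops to a double bond, and C3-C1 drops to a single bond. The product, `C[C:9]1=[N:8][N:7](c2ccccc2)[C@H:1](C)[CH2:3]1`, is a neutral molecule with a ring of five atoms: C9, N8, N7, C1 and C3. Neither formal charge remains in it. C1 is now a stereocentre, drawn as one configuration, with hydrogen, its methyl group, N7 and C3 as its four partners.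

Each barrier stands above the separated molecules; all barriers rest on electronic energies from B3LYP-D3(BJ)/def2-SVP; the geometries are those optimised in the gas phase, and a solvent model enters by single-point energies on them. From the gas phase to a conductor-like polarizable continuum model of acetonitrile this step's barrier goes from 2.0 kcal/mol to 3.8 kcal/mol; that makes a shift of +1.8 kcal/mol. In the class as counted, 217 steps, the same change of medium shifts the barrier by +2.2 kcal/mol in the median, and by +1.4 kcal/mol to +3.0 kcal/mol in eight of ten; this step belongs to those counted and lies within that span. If a further step of this class is in question, to get the barrier in the conductor-like model of acetonitrile, add 2.2 kcal/mol to the one in the gas phase, plus or minus 0.8 kcal/mol, the span's greatest distance from the median; such a margin leaves the continuum model's own error aside. Carried out on this step, the rule gives 2.0 kcal/mol plus 2.2 kcal/mol, that is 4.2 kcal/mol; in the conductor-like model of acetonitrile the calculation finds 3.8 kcal/mol; the two lie 0.4 kcal/mol apart, inside the margin; without the 2.2 kcal/mol of the rule the gap is 1.8 kcal/mol.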